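Notes to self on this one. Two bonds to track in `N#Cc1ccc([C:7]#[N+:1][N-:10][C:6]2=[C:8]([CH3:9])CCC2)cc1>>N#Cc1ccc(/[CH:7]=[N:1]/[N:10]=[C:6]2/CCC[C:8]2=[CH2:9])cc1`: H9-C7 forms and H9-C9 breaks. The step drawn here, read from left to right, is a [1,6] shift of hydrogen from a methyl group, cis to the dipole on the far carbon of the vinyl group, to the nitrile carbon of an N-vinyl nitrile imine, giving an azine. This shift is one of two rival steps of this nitrile imine, and this calculation does not show it to beat the other, ring closure to a 4H-pyrazole.

Read the drawing atom by atom. H9 sits on C9, the methyl carbon attached to C8. C8 is double-bonded to C6, and C6 carries N10. N10 is bonded to N1, and N1 is triple-bonded to C7; the dipole is drawn with N1 positive and N10 negative. C7 bears a benzene ring with a cyano group para to it. Besides that benzene ring, the reactant holds a five-membered carbon ring. So H9 has to travel from C9 to C7, and the atoms between them are C8, C6, N10 and N1. As drawn, C9-C8 rises to a double bond, C8-C6 drops to a single bond, C6-N10 rises to a double bond, and N1-C7 drops to a double bond.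

A note on terms: by bond order is meant the Wiberg bond order in the IAO basis, by charge the IAO charge, at B3LYP-D3(BJ)/def2-SVP.

Open questions for the saddle point: how long are the two bonds to H9, how far has each come, what is the chain between them doing, and what charge does H9 carry?

Lengths come straight off the optimised structure, which has H9-C7 at 1.38 Å and H9-C9 at 1.35 Å at the transition state. For reference, the end points of these two bonds are H9-C9 at 1.11 Å at the reactant end of the path and H9-C7 at 1.10 Å at the product end of the path.

In bond order, the saddle point has a bond order of 0.43 for H9-C7 at the transition state and a bond order of 0.49 for H9-C9. H9-C7 has made 46% of its change in bond order, and H9-C9 has made 48% of its change in bond order. Which of the two has come further? At the transition state, H9-C9 and H9-C7 are about equally far along.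

Now the chain. Its carbon end shows a bond order of 1.27 for C9-C8 at the transition state and a bond order of 1.46 for C8-C6. Its nitrogen end shows a bond order of 1.29 for C6-N10 and a bond order of 1.88 for N1-C7.

And the migrating hydrogen? The calculation has a charge of 0.13 e on H9 at the reactant end of the path and a charge of 0.12 e on H9 at the transition state.

Where between reactant and product does this point lie? On average the two forming and breaking bonds stand at 47% of their change in bond order, and the saddle point is central. Is there any stop on the way? The path runs in one stage.

Last come the energies. Energies are given in free energy (low modes after Grimme, 1 M) at ωB97M-V/def2-TZVP//B3LYP-D3(BJ)/def2-SVP in the gas phase and a barrier is counted from the minimum at the reactant end of the path, unless something else is named. How high is the climb? The calculation finds a barrier of 22.5 kcal/mol above the minimum at the reactant end of the path, in free energy (low modes after Grimme, 1 M) at ωB97M-V/def2-TZVP//B3LYP-D3(BJ)/def2-SVP in the gas phase. Where does the step end? The azine comes out with a -29.8 kcal/mol reaction energy between the minima at the two ends of the path, in free energy (low modes after Grimme, 1 M) at ωB97M-V/def2-TZVP//B3LYP-D3(BJ)/def2-SVP in the gas phase.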